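The forecaster thought at once of a hydroxyl group that wanders across a three-carbon chain. In the reactant `C/[C:4](O)=[C:1](\N)[C:6](=[O:5])[OH:7]` the hydroxyl oxygen O7 sits on the acid carbon C6. In the product `C[C:4](O)([OH:7])[C:1](N)=[C:6]=[O:5]` it sits on C4, which then carries two hydroxyl groups and the methyl group. C4-O7 forms and C6-O7 breaks. C1, the carbon with the amino group, lies between C4 and C6, so the reacting atoms C4, C1, C6 and O7 close a ring of four atoms at the transition state.

How high should such a shift be? The forecaster reasoned that the migrating oxygen would have to bridge two carbons that are not bonded to each other. It reasoned that the bond to be broken should be a strong single bond to an acid carbon with a poor tendency to let the oxygen go. The forecaster judged the orbital topology of a four-centre shift to be unfavourable. The forecaster thought that the enol hydroxyl and the amino group would push electron density toward C1 (probably a mistake in the case of the amino group, which sits on C1 and pushes π density toward C4), and that this help would be limited. From all this it expected a very demanding climb.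

Where on the path should the transition state lie? The forecaster held that the ketene and the carbon with two hydroxyl groups would be poorer in stability than the conjugated starting acid. The forecaster concluded that the saddle point should therefore look like the product.

What should the ring look like? The forecaster pictured a tight four-membered geometry with both changing bonds stretched. It expected the forming bond to be somewhat the longer of the two.

Now the geometry of the calculation. For the shape of the path, the path runs in one stage. The breaking bond starts with C6-O7 at 1.38 Å at the reactant end of the path. At the saddle point, C6-O7 at the transition state, 1.58 Å, is shorter than C4-O7, 1.92 Å. The new bond settles with C4-O7 at 1.41 Å at the product end of the path.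

How far have the two bonds changed? A word on terms comes before the answer: by bond order is meant the Wiberg bond order in the IAO basis, by charge the IAO charge, at B3LYP-D3(BJ)/def2-SVP. The calculation gives a C4-O7 bond order of 0.39 at the transition state and a C6-O7 bond order of 0.66. In terms of progress, C4-O7 has covered 41% of the way to its product bond order, and C6-O7 has covered 35% of the way to its product bond order. On average the two forming and breaking bonds stand at 38% of their change in bond order. The calculation also gives a synchronicity of 0.92 at the transition state.

What happens along the carbon chain? The calculation gives a C1-C4 bond order of 1.03 at the transition state, a C6-C1 bond order of 1.36 and a C6-O5 bond order of 1.76.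

Where does the charge go? The calculation puts a charge of 0.27 e on C4 at the reactant end of the path and a charge of 0.43 e on C4 at the transition state. The acid carbon carries a charge of 0.48 e on C6 at the reactant end of the path and a charge of 0.41 e on C6 at the transition state. The migrating oxygen carries a charge of -0.48 e on O7 at the reactant end of the path and a charge of -0.50 e on O7 at the transition state.

The energies remain. On the convention: what follows is electronic energy at ωB97M-V/def2-TZVP on geometries from B3LYP-D3(BJ)/def2-SVP in the gas phase wherever nothing else is named, with each barrier counted from the minimum at the reactant end of the path. The calculation gives a 58.8 kcal/mol barrier in electronic energy above the minimum at the reactant end of the path at ωB97M-V/def2-TZVP//B3LYP-D3(BJ)/def2-SVP in the gas phase. For the whole step it gives a reaction energy of 30.9 kcal/mol in electronic energy between the minima at the two ends of the path at ωB97M-V/def2-TZVP//B3LYP-D3(BJ)/def2-SVP in the gas phase.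

The verdicts can now be taken item by item. On the forming bond: the blind forecast of 1.95 Å for C4-O7 at the transition state came out 0.03 Å too long, which counts as a hit. On the breaking bond: the forecast of 1.85 Å for C6-O7 came out 0.27 Å too long. On the place of the saddle point along the path: the blind forecast that the transition state would be late does not hold: this is an early transition state. On the height of the climb: the blind forecast of 48.0 kcal/mol for the barrier in electronic energy above the minimum at the reactant end of the path at ωB97M-V/def2-TZVP//B3LYP-D3(BJ)/def2-SVP in the gas phase came out 10.8 kcal/mol too low.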